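`N#CC[C:1]1=[CH:5][CH2:9][C:4](=O)[O:3][C@@H:7]1c1ccccc1`

A: Read the drawn structures first. C1 of `N#CC[C:1]1=[CH:5][CH2:9][C:4](=O)[O:3][C@@H:7]1c1ccccc1` carries a cyanomethyl group, and C1 of `O=[C:4]1[CH2:9][CH:5]=[C:1](Cl)[C@H:7](c2ccccc2)[O:3]1` carries a chlorine atom. Both rings are six-membered. In each, C1 has a double bond to C5 and a single bond to C7. C7 bears the phenyl group and the ring oxygen O3.

B: What happens to those rings?

A: The cyanomethyl member reacts as `N#CC[C:1]1=[CH:5][CH2:9][C:4](=O)[O:3][C@@H:7]1c1ccccc1>>N#CC/[C:1]([CH:5]=[CH2:9])=[CH:7]/c1ccccc1.O=[C:4]=[O:3]`, the chloro member as `O=[C:4]1[CH2:9][CH:5]=[C:1](Cl)[C@H:7](c2ccccc2)[O:3]1>>O=[C:4]=[O:3].Cl/[C:1]([CH:5]=[CH2:9])=[CH:7]/c1ccccc1`. Carbon dioxide leaves in the same step. C9-C4 breaks and C7-O3 breaks. C9-C5 rises to a double bond, C1-C7 rises to a double bond, and C5-C1 drops to a single bond. O3-C4 gains double-bond character.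

B: The varied group stands on a reacting atom, then?

A: Yes, on C1, the atom shared by C5-C1 and C1-C7.

B: What would one expect from the structures alone?

A: The forecaster pictured positive charge building on C7 and spreading across C7, C1 and C5. The forecaster reasoned that chlorine on C1 would withdraw electrons from that array and destabilize the charge. The forecaster thought the cyanomethyl group should pull more weakly, with its cyano group held off C1 by a methylene spacer. The forecaster concluded that the cyanomethyl member would have the lower barrier, and that the gap would be small. Barriers are counted from the reactant at its lowest located minimum; unless something else is named they are given in electronic energy, in the gas phase, at ωB97M-V/def2-TZVP//B3LYP-D3(BJ)/def2-SVP. The order of the two members: the blind forecast that the cyanomethyl member would have the lower barrier does not hold: the barrier in electronic energy above the reactant at its lowest located minimum at ωB97M-V/def2-TZVP//B3LYP-D3(BJ)/def2-SVP in the gas phase for the chloro member, 47.5 kcal/mol, is lower than that for the cyanomethyl member, 49.0 kcal/mol. The blind forecast of 1.5 kcal/mol for the gap by which the cyanomethyl member would lie below the other, both barriers taken in electronic energy above the reactant at its lowest located minimum at ωB97M-V/def2-TZVP//B3LYP-D3(BJ)/def2-SVP in the gas phase, came out 3.0 kcal/mol too large.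

B: Read from one member to the other, what is the gap?

A: As computed, the barrier in electronic energy above the reactant at its lowest located minimum at ωB97M-V/def2-TZVP//B3LYP-D3(BJ)/def2-SVP in the gas phase of the cyanomethyl member lies 1.5 kcal/mol above that of the chloro member.

B: The group stands on C1, beside C7. How far have C7-O3 and C9-C4 come at each transition state?

A: Bond orders are Wiberg bond orders in the IAO basis, at B3LYP-D3(BJ)/def2-SVP. C7-O3 is further along than C9-C4 at the transition state of the cyanomethyl member, and at the transition state of the chloro member, C7-O3 is further along than C9-C4.

B: And the size of those changes, member against member?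

A: The two members are about the same in the mean share of their change in bond order that the two breaking bonds have made, the share of its change in bond order that C9-C4 has made, the share of its change in bond order that C7-O3 has made and the synchronicity, all at the transition state.

B: Where along the path does each transition state stand?

A: In the calculation, the transition state is central in both members.

B: And where does the step end, with the diene and carbon dioxide apart?

A: For the two sides, the reaction energy in electronic energy between the separate, relaxed molecules of the two sides at ωB97M-V/def2-TZVP//B3LYP-D3(BJ)/def2-SVP in the gas phase for the cyanomethyl member, 2.2 kcal/mol, is higher than that for the chloro member, 0.8 kcal/mol.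

B: One more pair of barriers?

A: Computed once more, the barrier in electronic energy above the reactant at its lowest located minimum at B3LYP-D3(BJ)/def2-SVP in the gas phase for the cyanomethyl member, 41.0 kcal/mol, is higher than that for the chloro member, 39.9 kcal/mol.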